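In `[H]/[N:4]=[C:1](\N)[CH2:3][C:7]#N>>N#[C:7][NH:4][C:1](N)=[CH2:3]`, the bond N4-C7 has to be made and the bond C3-C7 has to be broken. What is called its class here: steps of two public data sets, computed anew, whose bonds form, break and change in order between the same elements and in the same pattern as this one's.

What is the reactant? It is an open-chain, neutral amidine, `[H]/[N:4]=[C:1](\N)[CH2:3][C:7]#N`, with a cyano group on its methylene carbon. C1 is the amidine carbon, and it has three neighbours: N4 through a double bond, an amino group through a single bond, and the methylene carbon C3. N4 bears one hydrogen. C3 bears two hydrogens and is joined by a single bond to C7, the carbon of the cyano group. The triple bond from C7 to its nitrogen is drawn in both structures.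

Which atoms react? There are four: N4, C1, C3 and C7. As drawn they make a chain, with N4 on C1, C1 on C3 and C3 on C7. N4 and C7 are the two ends of that chain, and the new bond joins these ends. At the saddle point the reacting atoms form a ring of four atoms.

What does the product have that the reactant lacks? The product is `[CH2:3]=[C:1](N)[NH:4][C:7]#N`. Its new bond is N4-C7, and the cyano group now stands on N4, which keeps its hydrogen. C1-C3 rises to a double bond, and N4-C1 drops to a single bond. C3 is now a methylene end with its two hydrogens, and the amino group stays on C1.

Gas phase, electronic energies, barriers from the minimum at the reactant end of the path; the geometries come from B3LYP-D3(BJ)/def2-SVP. This step's barrier is 64.1 kcal/mol at M06-2X/def2-TZVP and 63.8 kcal/mol at ωB97M-V/def2-TZVP: it moves by -0.3 kcal/mol. In its class, 282 steps computed alike, the same change comes to -0.1 kcal/mol in the median and to between -0.8 kcal/mol and +1.0 kcal/mol in eight of ten: this step lies inside that span. The class's median move, -0.1 kcal/mol, is small: what counts on a next step of this class computed alike is the allowance: the barrier at M06-2X/def2-TZVP with the median added came within 1.1 kcal/mol of the barrier at ωB97M-V/def2-TZVP in eight of ten or more of these steps. This step's own sum, 64.0 kcal/mol, misses its barrier at ωB97M-V/def2-TZVP by 0.2 kcal/mol: within the allowance; taken as it is, the barrier at M06-2X/def2-TZVP misses that at ωB97M-V/def2-TZVP by 0.3 kcal/mol; this step is itself among the 282 steps counted.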